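`C[N+:9](=[CH2:6])[N-:5]C(=O)C(F)(F)F.Br[C:3]#[CH:8]`

Let us start with the bonds. C6-C3 forms and N5-C8 forms, and these are the two new bonds of the step. Here are the two molecules: `C[N+:9](=[CH2:6])[N-:5]C(=O)C(F)(F)F` and `Br[C:3]#[CH:8]`. In the first one, C6 is a methylene end, doubly bonded to N9, which carries the formal positive charge and a methyl group. N5 sits next to N9, carries the formal negative charge, and bears the trifluoroacetyl group. In the second one, C3 holds the bromine and C8 holds the hydrogen, with a triple bond between them.

Now we draw the product, `C[N:9]1[CH2:6][C:3](Br)=[CH:8][N:5]1C(=O)C(F)(F)F`. C6-N9 drops to a single bond. C3-C8 is drawn as a double bond there. The atoms N9, C6, C3, C8 and N5 make up a five-membered ring as drawn, with bromine still on C3 and both formal charges gone.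

We write down what is open. How high is the barrier? What does the ring closure give back in energy? And how do these numbers look when other levels are applied to the same optimised structures?

A word on conventions as we pick up the pen for energies: what follows is electronic energy at B3LYP-D3(BJ)/def2-SVP in the gas phase wherever nothing else is named, with each barrier counted from the separated molecules.

For the climb to the saddle point, the calculation finds a barrier in electronic energy above the separated molecules at B3LYP-D3(BJ)/def2-SVP in the gas phase that comes to 6.4 kcal/mol. For the whole step we write beside it a reaction energy in electronic energy between the separate, relaxed molecules of the two sides at B3LYP-D3(BJ)/def2-SVP in the gas phase that comes to -66.2 kcal/mol.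

We keep the geometries and go on to single points, one level at a time. Next on the board comes a barrier in electronic energy above the separated molecules at M06-2X/def2-TZVP//B3LYP-D3(BJ)/def2-SVP in the gas phase that comes to 13.5 kcal/mol. As for the shift, set against B3LYP-D3(BJ)/def2-SVP, M06-2X/def2-TZVP//B3LYP-D3(BJ)/def2-SVP raises the barrier, counted from the separated molecules, by 7.1 kcal/mol, both in electronic energy in the gas phase. The product side at this level enters as a reaction energy in electronic energy between the separate, relaxed molecules of the two sides at M06-2X/def2-TZVP//B3LYP-D3(BJ)/def2-SVP in the gas phase that comes to -60.6 kcal/mol.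

Then the third level. Here we note a barrier in electronic energy above the separated molecules at ωB97M-V/def2-TZVP//B3LYP-D3(BJ)/def2-SVP in the gas phase that comes to 12.4 kcal/mol. Set against B3LYP-D3(BJ)/def2-SVP, ωB97M-V/def2-TZVP//B3LYP-D3(BJ)/def2-SVP raises the barrier, counted from the separated molecules, by 6.0 kcal/mol, both in electronic energy in the gas phase. In the remaining corner of the board we write a reaction energy in electronic energy between the separate, relaxed molecules of the two sides at ωB97M-V/def2-TZVP//B3LYP-D3(BJ)/def2-SVP in the gas phase that comes to -64.1 kcal/mol.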